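At the reactant end of the path nothing has been joined yet: on one side sits a diazo compound carrying a trimethylsilyl group, on the other a small alkyne carrying a difluoromethyl group. As someone who makes rings for a living, I want the drawing in front of me. With the reacting atoms labelled, the change is `C[Si](C)(C)[CH:6]=[N+:9]=[N-:3].FC(F)[C:4]#[CH:7]>>C[Si](C)(C)[C@@H:6]1[N:9]=[N:3][C:4](C(F)F)=[CH:7]1`.

The step drawn here, read from left to right, is a 1,3-dipolar cycloaddition of a diazo compound to an alkyne.

I read the left side atom by atom. C6 carries the trimethylsilyl group and one hydrogen, and it is tied to N9, which is tied in turn to the end nitrogen N3. N9 has the formal positive charge and N3 the formal negative one. In the alkyne, C4 bears the difluoromethyl group and C7 bears a hydrogen, with a triple bond between these two carbons. C6 and N3 are the ends of a chain of three atoms, and C7 and C4 are the two alkyne carbons, so a ring can close between them.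

On the right side, two bonds have formed: C6-C7 and N3-C4. The product holds a ring of five atoms. C6-N9 drops to a single bond, and C7-C4 is drawn double. N9-N3 is drawn double on both sides. C7 is now the ring neighbour of C6, and the difluoromethyl group sits on C4, the ring carbon joined to N3.

One note on the numbers to come: the level is B3LYP-D3(BJ)/def2-SVP in the gas phase and the energies are given in electronic energy, unless something else is named; a barrier is counted from the complex of the two partners. As for how bonds are counted, the charges are IAO charges and the bond orders are of Wiberg's kind, in the IAO basis.

The atoms to watch are C6 and C7 on one side, N3 and C4 on the other. 2% into the stretch of the path in which the bonds change, the electronic energy at B3LYP-D3(BJ)/def2-SVP in the gas phase stands at 9.3 kcal/mol above the complex of the two partners; C6-C7 is 2.60 Å long (bond order 0.08), N3-C4 is 2.63 Å long (0.05).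

Where does the transition state lie? The transition state lies at 31% of the stretch of the path in which the bonds change.

How far have the two forming bonds come at that saddle point? The two forming bonds have made 25% of their change in bond order at the transition state, on average: by that measure (under 40% early, over 60% late) it is early; where it lies on the way, in per cent of the stretch, is another measure.

Look again at C6-C7 and N3-C4. 31% into the stretch of the path in which the bonds change, the electronic energy at B3LYP-D3(BJ)/def2-SVP in the gas phase stands at 16.5 kcal/mol above the complex of the two partners; C6-C7 is 2.20 Å long (bond order 0.34), N3-C4 is 2.33 Å long (0.24).

The point at 31% of that stretch is not the path's end: its energy stands 70.4 kcal/mol above the minimum at the product end of the path. Across the path the calculation gives a -53.9 kcal/mol reaction energy in electronic energy between the minima at the two ends of the path at B3LYP-D3(BJ)/def2-SVP in the gas phase.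

How high is the barrier for anyone planning this ring closure? The answer is a barrier in electronic energy above the complex of the two partners at B3LYP-D3(BJ)/def2-SVP in the gas phase that comes to 16.5 kcal/mol, set beside a barrier in electronic energy above the complex of the two partners at ωB97M-V/def2-TZVP//B3LYP-D3(BJ)/def2-SVP in the gas phase that comes to 17.6 kcal/mol.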